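I start with the bonds in `C[C:7](=[CH2:5])[N-:4][N+:9]#[C:2]c1ccc(Cl)cc1>>C[C:7]1=[N:4][N:9]=[C:2](c2ccc(Cl)cc2)[CH2:5]1`. C2-C5 has to form, and it is the one new bond of this step. Nothing has to break outright. N4-C7 rises to a double bond. C7-C5 drops to a single bond. C2-N9 is drawn triple on the left and double on the right.

Now I read the chain. C5 is the methylene end. C7 carries the methyl group. N4 bears the formal negative charge and N9 the formal positive one. C2 carries the chlorophenyl group. So C5, C7, N4, N9 and C2 make a chain of five atoms, and its two ends are the atoms of the new bond. The product holds a five-membered ring of C7, N4, N9, C2 and C5, and as drawn it has neither formal charge.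

As drawn, from left to right, this step is a 1,5-electrocyclisation of an N-vinyl nitrile imine.

I fix the geometries next. The saddle point and the minima on both sides were optimised at B3LYP-D3(BJ)/def2-SVP in the gas phase. Every other level I use is a single point on those geometries. Two questions stay open. How high is the saddle point at each level? How far does that number differ from level to level?

The level is B3LYP-D3(BJ)/def2-SVP in the gas phase, the energies are given in electronic energy and a barrier is counted from the reactant at its lowest located minimum, unless something else is named. In the calculation, the ring closure has a 16.8 kcal/mol barrier at B3LYP-D3(BJ)/def2-SVP in the gas phase, in electronic energy, above the reactant at its lowest located minimum. I keep the functional and take the next basis set, and there I find a 15.8 kcal/mol barrier at B3LYP-D3(BJ)/def2-TZVP//B3LYP-D3(BJ)/def2-SVP in the gas phase, in electronic energy, above the reactant at its lowest located minimum. Now I turn to the other functional, with its two basis sets. The third entry of my list comes out as a 16.5 kcal/mol barrier at M06-2X/6-31G(d)//B3LYP-D3(BJ)/def2-SVP in the gas phase, in electronic energy, above the reactant at its lowest located minimum. The last entry comes out as an 18.2 kcal/mol barrier at M06-2X/def2-TZVP//B3LYP-D3(BJ)/def2-SVP in the gas phase, in electronic energy, above the reactant at its lowest located minimum.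

Now the product side of the step, in the same order. The closed ring lies at a reaction energy of -40.8 kcal/mol at B3LYP-D3(BJ)/def2-SVP in the gas phase, in electronic energy, between the reactant and the product, each at its lowest located minimum. Next comes a reaction energy of -41.0 kcal/mol at B3LYP-D3(BJ)/def2-TZVP//B3LYP-D3(BJ)/def2-SVP in the gas phase, in electronic energy, between the reactant and the product, each at its lowest located minimum. The third entry is a reaction energy of -50.2 kcal/mol at M06-2X/6-31G(d)//B3LYP-D3(BJ)/def2-SVP in the gas phase, in electronic energy, between the reactant and the product, each at its lowest located minimum. The fourth is a reaction energy of -45.9 kcal/mol at M06-2X/def2-TZVP//B3LYP-D3(BJ)/def2-SVP in the gas phase, in electronic energy, between the reactant and the product, each at its lowest located minimum.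

I go back to the barrier and set each level against the geometry's own. I take the entries one at a time. In electronic energy in the gas phase, the change from B3LYP-D3(BJ)/def2-SVP to B3LYP-D3(BJ)/def2-TZVP//B3LYP-D3(BJ)/def2-SVP moves the barrier, counted from the reactant at its lowest located minimum, by 1.0 kcal/mol: the two values count as about the same. On to the third entry. In electronic energy in the gas phase, the change from B3LYP-D3(BJ)/def2-SVP to M06-2X/6-31G(d)//B3LYP-D3(BJ)/def2-SVP moves the barrier, counted from the reactant at its lowest located minimum, by 0.3 kcal/mol: the two values count as about the same. That leaves the fourth. In electronic energy in the gas phase, the change from B3LYP-D3(BJ)/def2-SVP to M06-2X/def2-TZVP//B3LYP-D3(BJ)/def2-SVP raises the barrier, counted from the reactant at its lowest located minimum, by 1.4 kcal/mol.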